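Both substituents of this step, a methyl ester group and a methylthio group, sit on one alkene carbon, and every other reacting carbon carries hydrogen alone. The reaction as drawn is `[CH:3]#[N+:5][CH2-:9].COC(=O)[C:1](SC)=[CH2:7]>>COC(=O)[C@@:1]1(SC)[CH2:9][N:5]=[CH:3][CH2:7]1`. As drawn, from left to right, this step is a 1,3-dipolar cycloaddition of a nitrile ylide to an alkene. The ylide is a chain of three heavy atoms: C3 carries one hydrogen and is triple-bonded to N5, N5 bears a formal positive charge, and N5 is singly bonded to C9, a methylene carbon with a formal negative charge. The alkene has its double bond between C1 and C7; C7 is a methylene end, and C1 is bonded to the carbonyl carbon of the ester group and to the sulfur of the methylthio group. The two ends of the ylide, C3 and C9, are the atoms that meet the alkene. C3 bonds to C7 and C9 bonds to C1: the new bonds C3-C7 and C9-C1 are both carbon-carbon bonds, and they link the three atoms of the ylide to the two atoms of the alkene. Two bonds form in this step and none breaks. C7-C1 drops to a single bond. The product is a five-membered ring of C1, C9, N5, C3 and C7, neutral as drawn, with a double bond between N5 and C3. In that ring C1 is a quaternary stereocentre bearing the ester group, the methylthio group, C7 and C9, while C7 and C9 are methylene groups. The geometries come from B3LYP-D3(BJ)/def2-SVP; the barriers, electronic energies in the gas phase, count from the complex of the two partners. The two molecules first bind to a complex that lies 4.8 kcal/mol below them at M06-2X/def2-TZVP; the saddle point lies above that complex and 0.9 kcal/mol below the separated molecules: hence the barriers here count from the complex. This step's barrier is 3.9 kcal/mol at M06-2X/def2-TZVP and 3.8 kcal/mol at ωB97M-V/def2-TZVP: it moves by -0.1 kcal/mol. Eight of ten of the 193 steps of its class computed alike show a move between -0.3 kcal/mol and +0.5 kcal/mol, with a median of 0.0 kcal/mol: this step lies inside that span. The class's median move, 0.0 kcal/mol, is small: what counts on a next step of this class computed alike is the allowance: the barrier at M06-2X/def2-TZVP with the median added came within 0.5 kcal/mol of the barrier at ωB97M-V/def2-TZVP in eight of ten or more of these steps. For this step the sum is 3.9 kcal/mol and the barrier at ωB97M-V/def2-TZVP 3.8 kcal/mol: 0.1 kcal/mol apart, within the allowance; without the median added the miss is 0.1 kcal/mol; this step is one of the 193 steps counted.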